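`O=[N+]([O-])c1cccc([C:4]#[N+:7][O-:1])c1.C[C:3](F)=[CH2:2]>>C[C@:3]1(F)[O:1][N:7]=[C:4](c2cccc([N+](=O)[O-])c2)[CH2:2]1`

`Fc1ccc([C:4]#[N+:7][O-:1])cc1.C[C:3](F)=[CH2:2]>>C[C@:3]1(F)[O:1][N:7]=[C:4](c2ccc(F)cc2)[CH2:2]1`

Read from left to right, both reactions drawn here are of one class: each is a 1,3-dipolar cycloaddition of a nitrile oxide to an alkene.

What stays the same in both: the alkene, and everything that happens at the reacting atoms. The alkene is a propene with fluorine on its substituted carbon: C3 carries the fluorine and a methyl group, C2 is a plain methylene end, and C2-C3 is the double bond. The other molecule in each reaction is an aryl nitrile oxide built on the chain C4, N7, O1: C4 is triple-bonded to N7, N7 is formally positive, and O1 is formally negative and bonded to N7. Two bonds form, C4-C2 and O1-C3. No bond breaks as drawn. C2-C3 drops to a single bond, and C4-N7 is drawn triple in the reactant and double in the product.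

The one thing changed is the aryl group on C4, and it sits directly on an atom that takes on a new bond. In the 3-nitrophenyl member it is a phenyl ring with a nitro group meta to the ring carbon bonded to C4. In the 4-fluorophenyl member it is a phenyl ring with a fluorine para to that carbon. The nitro group and the ring fluorine stand out on the ring, away from the atoms that bond. Each product is a five-membered ring running O1, N7, C4, C2, C3, with its aryl group on C4 and with C3 a stereocentre bearing the fluorine and the methyl group.

The zero of both barriers is the separated molecules; a gap is called only where it is larger than 1.0 kcal/mol; no structure is optimised anew for the other kind of energy: geometries and harmonic frequencies are those of B3LYP-D3(BJ)/def2-SVP; the numbers compared are barriers at B3LYP-D3(BJ)/def2-SVP in the gas phase; for the free energies every molecule counts as an ideal gas at 1 atm and 298.15 K; at the saddle point the two molecules move as one: of two molecules' translation and rotation only one molecule's is left, and the free energy counts that loss where the electronic energy does not.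

In electronic energy the barrier is 8.6 kcal/mol for the 3-nitrophenyl member and 9.8 kcal/mol for the 4-fluorophenyl member; between the two lies a gap of 1.2 kcal/mol, the 3-nitrophenyl member being the lower.

For the 3-nitrophenyl member the barrier in free energy is 21.6 kcal/mol, for the 4-fluorophenyl member it is 22.2 kcal/mol; with 0.6 kcal/mol between the two, the barriers are too close to call.

The barriers move by +13.0 kcal/mol for the 3-nitrophenyl member and by +12.4 kcal/mol for the 4-fluorophenyl member between electronic energy and free energy; the gap between the two, counted as the 4-fluorophenyl member's barrier less the 3-nitrophenyl member's, changes from +1.2 kcal/mol to +0.6 kcal/mol, by 0.6 kcal/mol.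

Across 781 counted pairs of 884 reactions in this class, by size, the median move is 13.0 kcal/mol for a barrier and 0.4 kcal/mol for a gap, and eight gaps of ten move by 0.8 kcal/mol or less; where the gap is called in electronic energy, in 445 pairs, the order holds in free energy in 367, turns in none and is too close to call in 78; this pair is one of those counted.

As for a further pair of this class, the gap in free energy is usually found within 0.8 kcal/mol of the gap in electronic energy; a barrier by itself moves by 13.0 kcal/mol in the median, at least twice as far as a gap (0.4 kcal/mol); how true the harmonic treatment is lies outside these numbers.

This pair's gap moves by 0.6 kcal/mol, within the allowance of 0.8 kcal/mol; and the order that is called in electronic energy cannot be called in free energy.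

How often such an estimate holds was counted on some computed cases of the class; for further cases it may hold less often.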